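Let us begin with the ring of atoms in which the bonds change, and for that you need the drawing in front of you: `c1cc([C@@H:6]([C:1]#[CH:5])[O:8][CH:9]=[CH2:7])ccn1>>c1cc([CH:6]=[C:1]=[CH:5][CH2:7][CH:9]=[O:8])ccn1`. As drawn, from left to right, this step is a propargyl Claisen-type [3,3]-sigmatropic rearrangement to an allene. Which atoms make up the ring? At the saddle point the reacting atoms form a ring of six atoms, and you can walk round it on the labels: C7, C9, O8, C6, C1, C5, and back to C7.

Now take the reactant, `[CH:5]#[C:1][C@@H:6]([O:8][CH:9]=[CH2:7])c1ccncc1`. What is it, atom by atom? C6 is a stereocentre as drawn, and it carries four things: one hydrogen, the oxygen O8, the alkyne carbon C1 and a pyridine ring, attached through the ring carbon opposite the nitrogen. From O8 a vinyl group runs on: C9 carries one hydrogen and is doubly bonded to C7, the methylene end. C1 is triply bonded to C5, and C5 carries the terminal hydrogen of the alkyne.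

And the product, `[O:8]=[CH:9][CH2:7][CH:5]=[C:1]=[CH:6]c1ccncc1`? Read from the pyridine ring, it is an allene, with C6, C1 and C5 in a row. C5 is bonded to C7, now a methylene group between C5 and the aldehyde carbon C9, and O8 is the carbonyl oxygen of that aldehyde.

Which bonds change? C7-C5 forms: this new carbon-carbon bond joins the two ends of the chain. O8-C6 breaks, so the oxygen parts from the carbon that bears the pyridine ring. Four other bonds change in the same step. C9-O8 rises to a double bond. C7-C9 drops to a single bond. C6-C1 rises to a double bond. C1-C5 drops from a triple to a double bond.

What do the reacting atoms carry through all this? C6, C5 and C9 each keep their one hydrogen, and C7 keeps its two. The pyridine ring on C6 is the one group that the six atoms bear beyond hydrogen.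

Energies are electronic, at B3LYP-D3(BJ)/def2-SVP in the gas phase, counted from the minimum at the reactant end of the path; how far a bond has come means the share made of its change in Wiberg bond order between the path's two ends. This step's barrier is 23.0 kcal/mol and its reaction energy -29.6 kcal/mol. The saddle point in numbers: C7-C5 2.41 Å (bond order 0.23) and O8-C6 1.86 Å (bond order 0.47). On the mean the two forming and breaking bonds have come 37% of their way at the saddle point; the 120 steps of its class computed alike show a median of 38%, eight of ten between 32% and 41%: this step lies inside that span. Up to a reaction energy of -24.9 kcal/mol, their median, these steps make up the more downhill half, with saddle points at a median of 37%; the other half at 40%: in this class the bonds have come less far at the saddle points of the more downhill steps; this step is of the more downhill half. Its class beside two others computed alike, in the order of their median reaction energies; each gives that median and the median of how far the bonds have come at the saddle points: a 1,3-dipolar cycloaddition of an azomethine ylide to an alkyne, 123 steps: -67.2 kcal/mol, 21%; this step's class, 120 steps: -24.9 kcal/mol, 38%; a 1,3-shift of a silyl group from nitrogen to oxygen, 46 steps: +9.2 kcal/mol, 51%. Eight of ten or more of the steps of this step's class keep within 6 points of its median; allow for as much on a next step of the class; less far the more downhill that next step is.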